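Notes to self on what a barrier means for this cycloaddition, `N#Cc1cccc([C:3]#[N+:5][O-:2])c1.C[C:4](F)=[CH2:9]>>C[C@@:4]1(F)[C:3](c2cccc(C#N)c2)=[N:5][O:2][CH2:9]1`. Start from the drawing. In `N#Cc1cccc([C:3]#[N+:5][O-:2])c1` the carbon C3 hangs on a benzene ring that carries a cyano group in the meta position, and C3 is joined to N5, which bears the oxide oxygen O2. In `[CH2:9]=[C:4](C)F` the carbon C4 holds a methyl group and a fluorine, while C9 is a plain methylene end. Two bonds form: C3-C4 closes and O2-C9 closes. The reacting atoms form a ring of five at the transition state. In the product C4 is a carbon with four non-hydrogen neighbours, next to the aryl-bearing C3.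

The forecaster reasoned that joining two substituted carbons would cost extra. It thought that the fluorine would weaken the alkene as a donor toward the dipole, and that the methyl and fluorine should push the climb above that of an unencumbered case. For the reaction energy the forecaster argued that trading two pi bonds for two sigma bonds in a relaxed ring should release a lot of energy, and it expected the fluorine on the new saturated carbon to add some stabilisation.

Convention for what comes next: energies are given in electronic energy at ωB97M-V/def2-TZVP//B3LYP-D3(BJ)/def2-SVP in the gas phase, unless something else is named, and a barrier is counted from the separated molecules. With that fixed, the saddle point stands as an 18.5 kcal/mol barrier in electronic energy above the separated molecules at ωB97M-V/def2-TZVP//B3LYP-D3(BJ)/def2-SVP in the gas phase. On the height: the blind forecast of 16.0 kcal/mol for the barrier in electronic energy above the separated molecules at ωB97M-V/def2-TZVP//B3LYP-D3(BJ)/def2-SVP in the gas phase came out 2.5 kcal/mol too low. The other side of the step shows a reaction energy in electronic energy between the separate, relaxed molecules of the two sides at ωB97M-V/def2-TZVP//B3LYP-D3(BJ)/def2-SVP in the gas phase that comes to -47.7 kcal/mol. The blind forecast of -45.0 kcal/mol for the reaction energy in electronic energy between the separate, relaxed molecules of the two sides at ωB97M-V/def2-TZVP//B3LYP-D3(BJ)/def2-SVP in the gas phase came out 2.7 kcal/mol too high.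

Now the same geometries at other levels. Side by side, the barrier in electronic energy above the separated molecules in the gas phase, always with the saddle point and the minima on both sides as optimised at B3LYP-D3(BJ)/def2-SVP, comes to 13.1 kcal/mol at B3LYP-D3(BJ)/def2-SVP, 10.8 kcal/mol at B3LYP-D3(BJ)/6-31G(d), 16.6 kcal/mol at B3LYP-D3(BJ)/def2-TZVP, 16.5 kcal/mol at M06-2X/6-31G(d) and 18.5 kcal/mol at ωB97M-V/def2-TZVP. Against the geometry's own level there are three shifts to keep apart. With the other small basis, in electronic energy in the gas phase, the change from B3LYP-D3(BJ)/def2-SVP to B3LYP-D3(BJ)/6-31G(d)//B3LYP-D3(BJ)/def2-SVP lowers the barrier, counted from the separated molecules, by 2.3 kcal/mol. With the triple-zeta basis, in electronic energy in the gas phase, the change from B3LYP-D3(BJ)/def2-SVP to B3LYP-D3(BJ)/def2-TZVP//B3LYP-D3(BJ)/def2-SVP raises the barrier, counted from the separated molecules, by 3.6 kcal/mol. With the other functional, in electronic energy in the gas phase, the change from B3LYP-D3(BJ)/def2-SVP to M06-2X/6-31G(d)//B3LYP-D3(BJ)/def2-SVP raises the barrier, counted from the separated molecules, by 3.4 kcal/mol.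

Finally the media, two solvents with two models each. For acetonitrile, going from the gas phase to a conductor-like polarizable continuum model of acetonitrile at B3LYP-D3(BJ)/def2-SVP, in electronic energy, raises the barrier, counted from the separated molecules, by 2.1 kcal/mol, and going from the gas phase to the SMD (solvation model based on density) continuum model of acetonitrile at B3LYP-D3(BJ)/def2-SVP, in electronic energy, raises the barrier, counted from the separated molecules, by 2.1 kcal/mol. For toluene, going from the gas phase to a conductor-like polarizable continuum model of toluene at B3LYP-D3(BJ)/def2-SVP, in electronic energy, raises the barrier, counted from the separated molecules, by 1.1 kcal/mol, and going from the gas phase to the SMD (solvation model based on density) continuum model of toluene at B3LYP-D3(BJ)/def2-SVP, in electronic energy, raises the barrier, counted from the separated molecules, by 1.8 kcal/mol.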